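The question is which paths open when the diene `CC[C:2]([CH:1]=[CH2:6])=[CH2:4]` meets the aldehyde `COC(=O)C[CH:7]=[O:3]`, and what the computed transition states say about them.

The ring in which the bonds change holds six atoms: C6, C1, C2 and C4 of the diene, with C7 and O3 of the carbonyl group. In the diene, C2 carries the ethyl group and the methylene end C4, and C1 joins it to the methylene end C6. In the aldehyde, C7 is doubly bonded to O3 and carries the chain with the ester group. Each methylene end of the diene can bond to either atom of the carbonyl group, and this gives the paths their names.

One fork is the connection. On the para paths, `CC[C:2]([CH:1]=[CH2:6])=[CH2:4].COC(=O)C[CH:7]=[O:3]>>CC[C:2]1=[CH:1][CH2:6][C@@H:7](CC(=O)OC)[O:3][CH2:4]1`, C6-C7 and C4-O3 form. C1-C2 rises to a double bond, C6-C1 and C2-C4 drop to single bonds, and C7-O3 drops to a single bond. The product is `CCC1=CC[C@@H](CC(=O)OC)OC1`.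

On the meta paths, `CC[C:2]([CH:1]=[CH2:6])=[CH2:4].COC(=O)C[CH:7]=[O:3]>>CC[C:2]1=[CH:1][CH2:6][O:3][C@H:7](CC(=O)OC)[CH2:4]1`, C4-C7 and C6-O3 form. Here too C2-C1 rises to a double bond, C4-C2 and C1-C6 drop to single bonds, and C7-O3 drops to a single bond. The product is `CCC1=CCO[C@H](CC(=O)OC)C1`.

The other fork is one of name: each connection has an endo path and an exo path, with the same bonds forming. That makes four paths in all.

Three things stay open. How far has each new bond come at each transition state? How high is each barrier? Do the two connections differ, and do endo and exo differ within a connection?

Bond progress comes up next, and by bond order is meant the Wiberg bond order in the IAO basis, at B3LYP-D3(BJ)/def2-SVP. For the para connection, C6-C7 has covered 49% of the way to its product bond order at the transition state of the endo para path, and C4-O3 has covered 36% of the way to its product bond order. On average the two forming bonds stand at 43% of their change in bond order, with a synchronicity of 0.85 at the transition state of the endo para path.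

For its exo counterpart, C6-C7 has covered 48% of the way to its product bond order at the transition state of the exo para path, and C4-O3 has covered 35% of the way to its product bond order. On average the two forming bonds stand at 41% of their change in bond order, with a synchronicity of 0.85 at the transition state of the exo para path.

The meta connection pairs the atoms the other way round. C4-C7 has covered 48% of the way to its product bond order at the transition state of the endo meta path, and C6-O3 has covered 33% of the way to its product bond order. On average the two forming bonds stand at 41% of their change in bond order, with a synchronicity of 0.82 at the transition state of the endo meta path.

For its exo counterpart, C4-C7 has covered 49% of the way to its product bond order at the transition state of the exo meta path, and C6-O3 has covered 33% of the way to its product bond order. On average the two forming bonds stand at 41% of their change in bond order, with a synchronicity of 0.80 at the transition state of the exo meta path.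

Now the barriers. Unless the sentence names something else, read every energy as electronic energy at ωB97M-V/def2-TZVP on geometries from B3LYP-D3(BJ)/def2-SVP in the gas phase and every barrier as measured from the separated molecules. In rising order of the barrier in electronic energy above the separated molecules at ωB97M-V/def2-TZVP//B3LYP-D3(BJ)/def2-SVP in the gas phase: the endo meta path, 22.1 kcal/mol, and the exo meta path, 22.8 kcal/mol, about the same; the endo para path, 23.9 kcal/mol, and the exo para path, 24.3 kcal/mol, about the same.

Within the meta connection, the barrier in electronic energy above the separated molecules at ωB97M-V/def2-TZVP//B3LYP-D3(BJ)/def2-SVP in the gas phase of the exo meta path and that of the endo meta path lie 0.7 kcal/mol apart, which counts as about the same. On these two paths, the endo meta path and the exo meta path lie too close to name a winner.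

Between the two endo paths, the barrier in electronic energy above the separated molecules at ωB97M-V/def2-TZVP//B3LYP-D3(BJ)/def2-SVP in the gas phase of the endo para path lies 1.8 kcal/mol above that of the endo meta path. The series spans a range of 2.2 kcal/mol between the lowest and the highest value of the barrier in electronic energy above the separated molecules at ωB97M-V/def2-TZVP//B3LYP-D3(BJ)/def2-SVP in the gas phase in the series.

What of the two sides of the reaction? In rising order of the reaction energy in electronic energy between the separate, relaxed molecules of the two sides at ωB97M-V/def2-TZVP//B3LYP-D3(BJ)/def2-SVP in the gas phase: the exo meta path, -29.4 kcal/mol, and the endo meta path, -29.3 kcal/mol, and the endo para path, -29.0 kcal/mol, and the exo para path, -29.0 kcal/mol, about the same.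

Where do the transition states stand along their paths? The transition state is central in all four paths. And which new bond has come further in the exo meta case? At the transition state of the exo meta path, C4-C7 is further along than C6-O3.

The optimised structures carry energies of their own too: a barrier of 15.2 kcal/mol in electronic energy above the separated molecules at B3LYP-D3(BJ)/def2-SVP in the gas phase on the endo meta path and a barrier of 15.9 kcal/mol in electronic energy above the separated molecules at B3LYP-D3(BJ)/def2-SVP in the gas phase on the exo meta path. Beside these stand a barrier of 17.2 kcal/mol in electronic energy above the separated molecules at B3LYP-D3(BJ)/def2-SVP in the gas phase on the endo para path and a barrier of 16.6 kcal/mol in electronic energy above the separated molecules at B3LYP-D3(BJ)/def2-SVP in the gas phase on the exo para path.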